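Which bonds have to be made and broken in `N[C:6](=O)[C@H:5](O)[C:8](O)=[O:2]>>N[C:6](=O)[O:2]/[C:8](O)=[CH:5]/O`, and what margin goes with the barrier of this step? What changes in this step is this: a carbon-oxygen bond forms, a carbon-carbon bond breaks, a carbon-carbon single bond becomes a double bond and a carbon-oxygen double bond becomes a single bond; the class of this step holds steps that start from one molecule, taken from two public data sets and computed anew, that share one pattern of such changes with it. Membership goes by the changing bonds and by which of them share an atom, not by what else the molecule bears; the largest member has 10 non-hydrogen atoms. The bond to be made is C6-O2 and the bond to be broken is C5-C6. The reactant is one open-chain molecule with three carbons in a row: C6, C5 and C8. C5 is the middle carbon and a stereocentre as drawn; it bears a hydrogen and a hydroxyl group and is bonded to C6 and C8. C6 is the carbon of a primary amide, with an amino group and a carbonyl oxygen. C8 is the carbon of a carboxylic acid, with a hydroxyl group, and its carbonyl oxygen is O2. The new bond C6-O2 joins the amide carbon to the carbonyl oxygen of the acid, and C5-C6 is lost in the same step. C5-C8 rises to a double bond and C8-O2 drops to a single bond. At the saddle point the reacting atoms C5, C6, O2 and C8 form a ring of four atoms. The product is a carbamate: O2 links C6 to C8, C8 keeps its hydroxyl group on the new double bond, and C5 now bears a hydrogen and a hydroxyl group on that double bond. B3LYP-D3(BJ)/def2-SVP, gas phase, for energies, geometries and harmonic frequencies alike; in this class one molecule passes through the saddle point, and both barriers count from the minimum at the reactant end of the path. At absolute zero the vibrations still hold energy, the zero-point energy; its change up to the saddle point corrects the electronic barrier. -2.9 kcal/mol: that is the correction of this step, whose barrier is 74.8 kcal/mol in electronic energy and 71.9 kcal/mol with zero-point energy. 244 steps counted for the class: a median correction of -2.4 kcal/mol, four in five between -3.3 kcal/mol and -1.3 kcal/mol; this step's correction lies inside that range. The rule to carry over: electronic barrier less 2.4 kcal/mol gives the barrier with zero-point energy, within 1.1 kcal/mol for at least four in five counted steps. Tried on this step: 74.8 kcal/mol with 2.4 kcal/mol taken off comes to 72.4 kcal/mol; the calculation gives 71.9 kcal/mol: 0.5 kcal/mol off, inside the margin.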